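The reactant `C/[N:1]=[CH:3]/[CH:9]=[C:8](/c1cccc(F)c1)[O:7][C:6](C)=O` carries a methyl group on the imine nitrogen N1, and the imine carbon C3 bears one hydrogen. C3 is joined to C9, which also bears one hydrogen, and a double bond links C9 to C8. Two groups stand on C8: a phenyl ring with fluorine at the meta position, and the oxygen O7. O7 in turn is joined to C6, the carbonyl carbon of an acetyl group. The chain N1, C3, C9, C8, O7 therefore has the methyl-bearing nitrogen at one end and the acetyl-bearing oxygen at the other. As drawn, O7 and C3 stand on the same side of the double bond between C9 and C8.

The product `C[N:1](/[CH:3]=[CH:9]\[C:8](c1cccc(F)c1)=[O:7])[C:6](C)=O` is an isomer of the reactant. Here the acetyl group stands on N1, which also keeps its methyl group and its bond to C3. C8 has become a ketone carbon, with O7 as its carbonyl oxygen and the fluorinated ring still attached. N1 and C8 stand on the same side of the new double bond between C3 and C9.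

Reading the two structures against each other gives the bond changes of the step. N1-C6 forms and O7-C6 breaks, so the acetyl group passes from oxygen to nitrogen. C3-C9 rises to a double bond, and C8-O7 rises to a double bond. N1-C3 drops to a single bond, and C9-C8 drops to a single bond. One bond forms, one breaks and four change order in the same step, and C6 keeps its methyl group and its carbonyl oxygen.

How high is the barrier to this acetyl transfer?

No structure was relaxed in a solvent: each number there rests on single points at the gas-phase geometries and is set against the gas phase; energies are electronic, at B3LYP-D3(BJ)/def2-SVP, the barrier counted from the minimum at the reactant end of the path; 0.5 kcal/mol or less counts as about the same. The calculation gives this transfer a barrier of 7.2 kcal/mol in the gas phase. Acetonitrile lowers the barrier by 1.9 kcal/mol in the conductor-like model and lowers it by 2.0 kcal/mol in SMD. Toluene lowers the barrier by 1.0 kcal/mol in the conductor-like model and lowers it by 1.2 kcal/mol in SMD. In the conductor-like model the barrier comes out 0.9 kcal/mol lower in acetonitrile than in toluene. By charge is meant the IAO charge. The labelled atoms are the imine nitrogen N1, the imine carbon C3, the alkene carbons C9 and C8, the ester oxygen O7 and the acetyl carbonyl carbon C6; at these atoms N1-C6 forms, O7-C6 breaks, C3-C9 and C8-O7 each rise to a double bond, and N1-C3 and C9-C8 each drop to a single bond. The labelled atoms bear about as much charge, whatever its sign, at the transition state as at the reactant end of the path. Take 100 steps computed alike whose labelled atoms bear about as much charge, signs aside, at the transition state: acetonitrile in the conductor-like model lowers the barrier in 46 of them, leaves it about the same in 36 and raises it in 18; this step is among the 46 with the lower barrier; in SMD acetonitrile lowers this step's barrier.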